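`C[c:4]1[cH:8][cH:9][n:2][nH:5]1`

Five atoms carry every change in this step: C4, C8, C9, N2 and N5. At the saddle point these reacting atoms form a ring of five atoms. The reactant is `C[c:4]1[cH:8][cH:9][n:2][nH:5]1`, with a methyl group on C4 and a hydrogen atom on N5.

Which bonds must go? The products are `C[C:4]#[CH:8]` and `[N+:2](#[CH:9])[NH-:5]`, two separate molecules. C8-C9 breaks, and C4-N5 breaks. C4 and C8 stay with the methyl group in one fragment; C9, N2 and N5 make up the other, drawn with a positive formal charge on N2 and a negative one on N5.

What happens to the bonds that remain? In the drawn product, C4-C8 is a triple bond, and so is C9-N2.

Where do the geometries come from? The saddle point and the minima on both sides of it were optimised at B3LYP-D3(BJ)/def2-SVP; any other level enters as a single point on those geometries. A convention is needed ahead of any energy: what follows is electronic energy at B3LYP-D3(BJ)/def2-SVP in the gas phase wherever nothing else is named, with each barrier counted from the minimum at the reactant end of the path.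

How high is the climb at the level of the geometries? The calculation gives a barrier in electronic energy above the minimum at the reactant end of the path at B3LYP-D3(BJ)/def2-SVP in the gas phase that comes to 116.4 kcal/mol. How do the two ends of the path compare? The same calculation gives a 103.9 kcal/mol reaction energy in electronic energy between the minima at the two ends of the path at B3LYP-D3(BJ)/def2-SVP in the gas phase.

What remains when the dispersion term is taken away? The calculation then gives a barrier in electronic energy above the minimum at the reactant end of the path at B3LYP/def2-SVP//B3LYP-D3(BJ)/def2-SVP in the gas phase that comes to 116.3 kcal/mol. Set against the level of the geometries, at B3LYP-D3(BJ)/def2-SVP, in electronic energy, the D3(BJ) dispersion term moves the barrier, counted from the minimum at the reactant end of the path, by 0.1 kcal/mol, which counts as about the same. Between the ends of the path the calculation gives a 101.9 kcal/mol reaction energy in electronic energy between the minima at the two ends of the path at B3LYP/def2-SVP//B3LYP-D3(BJ)/def2-SVP in the gas phase.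

What does the third level say of the same step? Here the calculation gives a barrier in electronic energy above the minimum at the reactant end of the path at M06-2X/def2-TZVP//B3LYP-D3(BJ)/def2-SVP in the gas phase that comes to 118.9 kcal/mol, and for the ends of the path it gives a 103.7 kcal/mol reaction energy in electronic energy between the minima at the two ends of the path at M06-2X/def2-TZVP//B3LYP-D3(BJ)/def2-SVP in the gas phase. How does that barrier stand against the one at the level of the geometries? The calculation finds that in electronic energy in the gas phase, the change from B3LYP-D3(BJ)/def2-SVP to M06-2X/def2-TZVP//B3LYP-D3(BJ)/def2-SVP raises the barrier, counted from the minimum at the reactant end of the path, by 2.5 kcal/mol.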